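Notes to self on `[H]/[N:4]=[C:9](/C[CH2:5][CH2:8][CH3:7])NO>>ON[C:9]1([NH2:4])C[CH2:5]1.[CH2:7]=[CH2:8]`, read off the drawing before anything else.

The reactant `[H]/[N:4]=[C:9](/C[CH2:5][CH2:8][CH3:7])NO` is an amidine-type carbon, C9, carrying three things: the imine nitrogen N4 with its own hydrogen, a nitrogen that bears a hydroxyl group, and a butyl chain. Counting out along the chain from C9 there is an unlabelled methylene, then C5, then C8, then the terminal methyl carbon C7, which holds H7. The products are `NC1(NO)CC1` and `C=C`.

Bond bookkeeping. C5-C9 forms, and with the unlabelled methylene between them this closes a three-membered ring. N4-H7 forms, turning the imine nitrogen into an amino group. C5-C8 breaks and C7-H7 breaks, which releases C8 and C7 as ethylene. C8-C7 rises to a double bond, and C9-N4 drops to a single bond. The reacting atoms N4, C9, C5, C8, C7 and H7 make a ring of six atoms at the transition state.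

Questions to carry forward. How stretched are the two breaking bonds at the saddle point, and how close are the two new contacts? Is the hydrogen handover as far along as the carbon-carbon ring closure? How high is the barrier, and how do the two sides compare?

Geometry comes next. The calculation puts C5-C9 at 2.13 Å and N4-H7 at 1.14 Å and C5-C8 at 2.22 Å and C7-H7 at 1.61 Å at the transition state.

For how far each bond has come I need a definition: bond orders are Wiberg bond orders in the IAO basis and charges are IAO charges, at B3LYP-D3(BJ)/def2-SVP on the data set's geometries. On the hydrogen pair the calculation gives that C7-H7 stands at 72% of its change in bond order at the transition state, and N4-H7 stands at 68% of its change in bond order. The verdict on these is that at the transition state, C7-H7 and N4-H7 are about equally far along. On the carbon pair, C5-C8 stands at 53% of its change in bond order at the transition state, and C5-C9 stands at 36% of its change in bond order. Ring closure against hydrogen handover: at the transition state, N4-H7 is further along than C5-C9. Overall, on average the four forming and breaking bonds stand at 57% of their change in bond order at the transition state, and the saddle point is central.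

Where does the charge sit on the carbon that swaps partners? The calculation gives a charge of -0.35 e on C5 at the transition state, next to a charge of 0.27 e on C9.

Now energies, convention stated once: unless something else is named, an energy here is an electronic energy at B3LYP-D3/TZVP in the gas phase, and a barrier is counted from the reactant as the data set optimised it on its own. The energies are the RGD1 data set's own, at B3LYP-D3/TZVP; the set assigned the saddle point to this reaction with a trained classifier and reports no path followed from it at a DFT level; bond orders and charges are ours, at B3LYP-D3(BJ)/def2-SVP on the data set's geometries. For the forward climb the calculation gives a barrier of 96.8 kcal/mol in electronic energy at B3LYP-D3/TZVP in the gas phase (above the reactant as the data set optimised it on its own). Comparing the two sides, it gives a reaction energy of 45.2 kcal/mol in electronic energy at B3LYP-D3/TZVP in the gas phase (between the molecules of the two sides, each as the data set optimised it on its own). For the way back, ethylene plus the cyclopropane, the calculation gives a reverse barrier of 51.6 kcal/mol in electronic energy at B3LYP-D3/TZVP in the gas phase (above the separate products, each as the data set optimised it on its own).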